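Question: for the addition of `O[CH:6]=[O:7]` to `C[C:5](C)=[CH2:4]`, which gives `C[C:5]1(C)[C@H:6](O)[O:7][CH2:4]1`, how high is the barrier at each level of theory applied to the optimised geometries?

Answer. Start with the groups on the reacting atoms. C6 is the carbonyl carbon of the acid; it carries a hydroxyl group and one hydrogen and is doubly bonded to O7. In the alkene, C5 bears two methyl groups, while C4 is an unsubstituted methylene end. The product is a saturated ring made of three carbons and one oxygen, with the hydroxyl group still on C6 and both methyl groups still on C5.

Reading reactants against product, C5-C6 forms and C4-O7 forms. C5-C4 drops to a single bond, and C6-O7 drops to a single bond as well. No atom leaves and no hydrogen changes its place. At the saddle point the reacting atoms C4, C5, C6 and O7 form a ring of four atoms.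

The saddle point and the minima on both sides of it were optimised at B3LYP-D3(BJ)/def2-SVP, and every other level is a single point on those geometries. Before any energy, the convention: unless something else is named, an energy here is an electronic energy at B3LYP-D3(BJ)/def2-SVP in the gas phase, and a barrier is counted from the separated molecules.

How high does the saddle point lie above the two molecules, and what does each level give for it? According to the computation, on the geometries optimised at B3LYP-D3(BJ)/def2-SVP, the saddle point's and those of the minima on both sides, the barrier in electronic energy above the separated molecules in the gas phase comes to 59.1 kcal/mol at B3LYP-D3(BJ)/def2-SVP, 61.7 kcal/mol at M06-2X/def2-TZVP and 60.7 kcal/mol at ωB97M-V/def2-TZVP.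

What is the shift of each single-point level against the geometry's own level? Taking the levels one after another, in electronic energy in the gas phase, the change from B3LYP-D3(BJ)/def2-SVP to M06-2X/def2-TZVP//B3LYP-D3(BJ)/def2-SVP raises the barrier, counted from the separated molecules, by 2.5 kcal/mol. For the remaining level, in electronic energy in the gas phase, the change from B3LYP-D3(BJ)/def2-SVP to ωB97M-V/def2-TZVP//B3LYP-D3(BJ)/def2-SVP raises the barrier, counted from the separated molecules, by 1.6 kcal/mol.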